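`C/C=[CH:7]\[N:3](C)[C:8](N)=[O:6]`

Four atoms make up the ring in which everything happens here: C7, N3, C8 and O6. In the starting material `C/C=[CH:7]\[N:3](C)[C:8](N)=[O:6]` three of the four ring edges are already bonds. C7, the alkene carbon of the propenyl group, hangs on N3; N3 also carries a methyl group and is joined to the carbonyl carbon C8; C8 carries the amino group and is doubly bonded to O6. The fourth edge, between C7 and O6, is open. In the product `C/C=[CH:7]\[O:6]/[C:8](N)=[N:3]/C` the propenyl group has moved across. C7-O6 forms and C7-N3 breaks. As drawn, C8-N3 rises to a double bond and C8-O6 drops to a single bond. The whole change reads `C/C=[CH:7]\[N:3](C)[C:8](N)=[O:6]>>C/C=[CH:7]\[O:6]/[C:8](N)=[N:3]/C`, a shift of an alkenyl group from nitrogen to oxygen across the atom C8.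

For somebody who wants to know whether such a migration is worth thinking about, the structures leave several things open. How far apart are C7 and O6 where the bond changes start, and what does the molecule cost in energy at that place? Where along the way does the top of the hill lie? How do the two bonds at C7 compare at the top? Does the molecule stop anywhere on the way? And how high is the hill?

Two conventions come before any value. On the energies: unless something else is named, an energy here is an electronic energy at B3LYP-D3(BJ)/def2-SVP in the gas phase, and a barrier is counted from the minimum at the reactant end of the path. On the bonds: the bond orders are of Wiberg's kind, in the IAO basis.

Start at the reactant end and look at C7, with its old partner N3 on one side and O6 across the ring on the other. The calculation finds that 1% into the stretch of the path in which the bonds change, the electronic energy at B3LYP-D3(BJ)/def2-SVP in the gas phase stands at 18.5 kcal/mol above the minimum at the reactant end of the path; C7-O6 is 2.27 Å long (bond order 0.03), C7-N3 is 1.49 Å long (0.96).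

The next place to look is the top of the path, again at the two distances from C7. As for its position, the transition state comes at 54% of the stretch of the path in which the bonds change. There, 54% into the stretch of the path in which the bonds change, the electronic energy at B3LYP-D3(BJ)/def2-SVP in the gas phase stands at 63.3 kcal/mol above the minimum at the reactant end of the path; C7-O6 is 1.75 Å long (bond order 0.54), C7-N3 is 1.88 Å long (0.49).

That leaves the comparison of the two bonds at C7. In the computed bond orders, at the transition state, C7-O6 and C7-N3 are about equally far along. Each bond also has its own midpoint on the path: C7-O6 reaches half of its change at 52% of the stretch of the path in which the bonds change, and C7-N3 reaches half of its change at 52% of that stretch. On the character of the saddle point, judged by how far the bond changes have come, the transition state is central.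

Is there a resting place between the two ends? According to the computed profile, the path runs in one stage.

What remains is the height. The migration of the propenyl group has a barrier of 63.3 kcal/mol in electronic energy above the minimum at the reactant end of the path at B3LYP-D3(BJ)/def2-SVP in the gas phase. A single-point energy on the same geometries yields a barrier of 63.0 kcal/mol in electronic energy above the minimum at the reactant end of the path at ωB97M-V/def2-TZVP//B3LYP-D3(BJ)/def2-SVP in the gas phase.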